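`COC(=O)[N:3]=[N+:5]=[N-:7].c1coc([C:4]#[CH:6])c1`

I look at the groups first. N3 carries the ester group and opens the azide chain N3, N5, N7. C4 carries the furan ring. C6 is the other end of the triple bond and carries a hydrogen.

The step as drawn is `COC(=O)[N:3]=[N+:5]=[N-:7].c1coc([C:4]#[CH:6])c1>>COC(=O)[n:3]1[n:5][n:7][c:4](-c2ccco2)[cH:6]1`.

Two bonds must form: N3-C6 and N7-C4. The new ring then holds N3, N5, N7, C4 and C6.

The step drawn here, read from left to right, is a 1,3-dipolar cycloaddition of an azide to an alkyne.

Before any number, I set down what a forecaster expected from these structures. The forecaster reasoned that the ester group would draw electron density from the azide and make it a better acceptor. It reasoned that the furan ring would raise the filled orbital of the alkyne. The forecaster expected this match to push the barrier below that of a plain azide with a plain alkyne. Bending both partners should still cost energy. The forecaster judged that lost conjugation between the carbonyl and the azide would offset some of the gain. For the whole step, the forecaster reasoned that two new sigma bonds and a new aromatic ring would outweigh the two pi bonds given up. It expected the furan ring's conjugation with the new ring to add to that.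

Now I need a convention. Unless something else is named, barriers are counted from the separated molecules and given in electronic energy, in the gas phase, at ωB97M-V/def2-TZVP//B3LYP-D3(BJ)/def2-SVP.

The calculation gives a barrier of 19.7 kcal/mol in electronic energy above the separated molecules at ωB97M-V/def2-TZVP//B3LYP-D3(BJ)/def2-SVP in the gas phase.

The blind forecast of 23.5 kcal/mol for the barrier in electronic energy above the separated molecules at ωB97M-V/def2-TZVP//B3LYP-D3(BJ)/def2-SVP in the gas phase turned out 3.8 kcal/mol too high.

I move on to the kind of energy. With zero-point energy included, the step stands at a barrier of 20.3 kcal/mol in electronic energy with zero-point energy above the separated molecules at ωB97M-V/def2-TZVP//B3LYP-D3(BJ)/def2-SVP in the gas phase. Enthalpy comes next, and I find a barrier of 20.1 kcal/mol in enthalpy above the separated molecules at ωB97M-V/def2-TZVP//B3LYP-D3(BJ)/def2-SVP in the gas phase.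

The free energy of activation is the free energy of the saddle point minus that of the separated molecules, at a given temperature and standard state. The harmonic treatment yields a barrier of 31.8 kcal/mol in free energy (harmonic, 1 atm) above the separated molecules at ωB97M-V/def2-TZVP//B3LYP-D3(BJ)/def2-SVP in the gas phase. The treatment of the low modes is my next choice, and it yields a barrier of 33.3 kcal/mol in free energy (low modes after Grimme, 1 atm) above the separated molecules at ωB97M-V/def2-TZVP//B3LYP-D3(BJ)/def2-SVP in the gas phase.

The standard state is the last choice. The harmonic treatment now gives me a barrier of 29.9 kcal/mol in free energy (harmonic, 1 M) above the separated molecules at ωB97M-V/def2-TZVP//B3LYP-D3(BJ)/def2-SVP in the gas phase. The low-mode treatment gives me a barrier of 31.4 kcal/mol in free energy (low modes after Grimme, 1 M) above the separated molecules at ωB97M-V/def2-TZVP//B3LYP-D3(BJ)/def2-SVP in the gas phase.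

Now I keep the geometries and swap the method.

The barrier in electronic energy above the separated molecules in the gas phase, always with the saddle point and the minima on both sides as optimised at B3LYP-D3(BJ)/def2-SVP, comes to 13.1 kcal/mol at B3LYP-D3(BJ)/def2-SVP, 22.5 kcal/mol at M06-2X/def2-TZVP, 13.2 kcal/mol at PBE0-D3(BJ)/def2-SVP and 19.7 kcal/mol at ωB97M-V/def2-TZVP.

I compare against the geometry's own level. From B3LYP-D3(BJ)/def2-SVP to M06-2X/def2-TZVP//B3LYP-D3(BJ)/def2-SVP the barrier, counted from the separated molecules, rises by 9.4 kcal/mol; both barriers are in electronic energy in the gas phase. One more comparison remains: from B3LYP-D3(BJ)/def2-SVP to PBE0-D3(BJ)/def2-SVP//B3LYP-D3(BJ)/def2-SVP the barrier, counted from the separated molecules, moves by 0.1 kcal/mol: the two values count as about the same; both barriers are in electronic energy in the gas phase.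

Solvent comes last. Going from the gas phase to a conductor-like polarizable continuum model of toluene at B3LYP-D3(BJ)/def2-SVP, in electronic energy, raises the barrier, counted from the separated molecules, by 1.3 kcal/mol. I stay with that solvent for one more model: going from the gas phase to the SMD (solvation model based on density) continuum model of toluene at B3LYP-D3(BJ)/def2-SVP, in electronic energy, moves the barrier, counted from the separated molecules, by 0.1 kcal/mol: the two values count as about the same. Then I switch solvent: going from the gas phase to a conductor-like polarizable continuum model of acetonitrile at B3LYP-D3(BJ)/def2-SVP, in electronic energy, raises the barrier, counted from the separated molecules, by 2.3 kcal/mol. Its second model remains: going from the gas phase to the SMD (solvation model based on density) continuum model of acetonitrile at B3LYP-D3(BJ)/def2-SVP, in electronic energy, raises the barrier, counted from the separated molecules, by 1.1 kcal/mol.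

Where does the step lead?

The calculation finds a reaction energy that comes to -64.6 kcal/mol in electronic energy between the minima at the two ends of the path at ωB97M-V/def2-TZVP//B3LYP-D3(BJ)/def2-SVP in the gas phase.

I also note a reaction energy that comes to -64.3 kcal/mol in electronic energy between the minima at the two ends of the path at B3LYP-D3(BJ)/def2-SVP in the gas phase.

I record a reaction energy that comes to -68.9 kcal/mol in electronic energy between the separate, relaxed molecules of the two sides at ωB97M-V/def2-TZVP//B3LYP-D3(BJ)/def2-SVP in the gas phase.

The blind forecast of -63.0 kcal/mol for the reaction energy in electronic energy between the separate, relaxed molecules of the two sides at ωB97M-V/def2-TZVP//B3LYP-D3(BJ)/def2-SVP in the gas phase turned out 5.9 kcal/mol too high.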